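Acetyl member: `CC(=O)[C:7]1=[CH:1][C:8](=O)[C@@H:3]1[Si](C)(C)C>>CC(=O)/[C:7]([CH:1]=[C:8]=O)=[CH:3]\[Si](C)(C)C`

Methoxymethyl member: `COC[C:7]1=[CH:1][C:8](=O)[C@@H:3]1[Si](C)(C)C>>COC/[C:7]([CH:1]=[C:8]=O)=[CH:3]\[Si](C)(C)C`

The pair shown is made of two reactions of a single class: from left to right as drawn, an electrocyclic ring opening of a cyclobutenone to a vinylketene each time.

Same in both reactions: the left-hand side holds a four-membered ring with a ketone and a trimethylsilyl group on it, and the right-hand side holds an open chain with a ketene at one end and a vinyl trimethylsilyl unit at the other. Ring atoms, going round: C7, C1, C8, C3. On the left, C1-C7 is the ring's double bond, C8 carries the ketone oxygen, and C3 carries the trimethylsilyl group and a hydrogen. On the right, C8 is the central carbon of the ketene, bonded to its oxygen and to C1, and C3 is the alkene carbon with the trimethylsilyl group. Bond changes, told once for both: C8-C3 breaks and the ring is gone. C8-C1 rises to a double bond. C7-C3 rises to a double bond. C1-C7 drops to a single bond. The one group that differs stands on C7: the acetyl member has an acetyl group there, bonded through its carbonyl carbon, and the methoxymethyl member has a methoxymethyl group, bonded through its methylene carbon. C7 is one of the atoms whose bonds change, and the group stands on it on both sides.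

The four reaction energies are electronic energies, computed for the gas phase; a reaction energy is, for both members, the difference between the reactant and the product, each at its lowest located minimum, left-hand side subtracted from right-hand side; which member has the lower, that is the more negative, reaction energy is said only for differences above 1.0 kcal/mol; the structures of reactants and products were optimised once, at B3LYP-D3(BJ)/def2-SVP, and both levels use them.

The acetyl member's reaction energy at B3LYP-D3(BJ)/def2-SVP amounts to -2.0 kcal/mol, the methoxymethyl member's to -3.8 kcal/mol; the two differ by 1.8 kcal/mol, with the methoxymethyl member the lower.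

Taken at B3LYP-D3(BJ)/def2-TZVP, the reaction energy is -3.7 kcal/mol in the acetyl member's case and -6.8 kcal/mol in the methoxymethyl member's: the methoxymethyl member is lower in reaction energy by 3.1 kcal/mol.

The difference, the methoxymethyl member's reaction energy less the acetyl member's, is what a formal exchange would cost or give: the methoxymethyl member's reaction forwards together with the acetyl member's backwards.

Putting B3LYP-D3(BJ)/def2-TZVP in place of B3LYP-D3(BJ)/def2-SVP shifts the acetyl member's reaction energy by -1.7 kcal/mol and the methoxymethyl member's by -3.0 kcal/mol; with its sign, the difference is -1.8 kcal/mol before and -3.1 kcal/mol after the change, 1.3 kcal/mol apart.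

From 307 reactions of this class 350 pairs were formed and counted: the median sizes are 1.9 kcal/mol for the shift of a reaction energy and 0.7 kcal/mol for the change of a difference; in eight pairs out of ten the change stays at 1.4 kcal/mol or less; of 259 pairs with a lower member at B3LYP-D3(BJ)/def2-SVP, that member is still the lower at B3LYP-D3(BJ)/def2-TZVP in 220, the other one in none, and the call is too close in 39; this pair was itself counted.

Given a further pair from this class, the difference at B3LYP-D3(BJ)/def2-SVP serves as the estimate at B3LYP-D3(BJ)/def2-TZVP, to within 1.4 kcal/mol eight times out of ten; of the 259 ranked pairs the ranking survives in 220; single reaction energies are shifted at least twice as much, 1.9 kcal/mol against 0.7 kcal/mol in the median; what is measured is the change of level, not the error of either level.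

For this pair the rule is off by 1.3 kcal/mol, a miss within the 1.4 kcal/mol that covers eight pairs in ten; the ranking is the same both times: the methoxymethyl member lies lower at B3LYP-D3(BJ)/def2-SVP and at B3LYP-D3(BJ)/def2-TZVP.

How often such an estimate holds was counted on some computed cases of the class; for further cases it may hold less often.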